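I drew this step, `C[Si](C)(C)CC[CH2:4][N+:2]#[C-:3]>>C[Si](C)(C)CC[CH2:4][C:3]#[N:2]`, and I would like to know how high its barrier is and what its transition state looks like: can you walk me through it?

Gladly, and let us begin with what the forecaster could see and what it could not. It could see the structures, the bonds that change, the level, the medium and what was asked, and it could see no number of the calculation. The step drawn here, read from left to right, is a rearrangement of an isocyanide to a nitrile.

Read the drawn reactant with me. C4 is a methylene carbon at one end of a three-carbon chain, and the far end of that chain carries a trimethylsilyl group. C4 is bonded to N2, and N2 is joined to the terminal carbon C3 by a triple bond. The drawing gives N2 a formal positive charge and C3 a formal negative one, while neither atom has a formal charge in the product. On the product side C4 is bonded to C3, and N2 stands at the end of the chain. So C4-N2 breaks and C4-C3 forms.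

Now follow the reasoning from those structures. The forecaster reasoned that C4 would shift from N2 to C3 across the triple bond. It pictured a three-membered arrangement with C4 midway between N2 and C3. It expected a costly climb because the triple bond would have to bend and the carbon-nitrogen single bond would have to loosen before much new carbon-carbon bonding appeared. The forecaster judged the silyl group too remote from C4 to have more than a small effect. It expected the barrier to lie near the generic value for primary alkyl isocyanides. It expected C4-N2 to be stretched from its normal single-bond value. It expected C4-C3 to be somewhat longer still, with the cyanide unit bridged and not yet fully transferred. The forecaster concluded that the transition state would be central, with both partial bonds comparable in length.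

Now we can turn to the calculation. What follows is electronic energy at ωB97M-V/def2-TZVP on geometries from B3LYP-D3(BJ)/def2-SVP in the gas phase wherever nothing else is named, with each barrier counted from the reactant at its lowest located minimum.

Take the energy of the climb. The calculation gives a barrier in electronic energy above the reactant at its lowest located minimum at ωB97M-V/def2-TZVP//B3LYP-D3(BJ)/def2-SVP in the gas phase that comes to 37.8 kcal/mol. The blind forecast of 38.0 kcal/mol for the barrier in electronic energy above the reactant at its lowest located minimum at ωB97M-V/def2-TZVP//B3LYP-D3(BJ)/def2-SVP in the gas phase came out 0.2 kcal/mol too high, which counts as a hit. For the two ends of the step, the computed result is a -20.5 kcal/mol reaction energy in electronic energy between the separate, relaxed molecules of the two sides at ωB97M-V/def2-TZVP//B3LYP-D3(BJ)/def2-SVP in the gas phase.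

Next look at the geometry, one bond at a time, starting with the bond that breaks. The optimised structures have a C4-N2 distance of 1.42 Å at the reactant end of the path and a C4-N2 distance of 1.87 Å at the transition state. The forecast of 1.85 Å for C4-N2 came out 0.02 Å too short, which counts as a hit.

The bond that forms is the second one to examine. Here the path gives a C4-C3 distance of 1.46 Å at the product end of the path and a C4-C3 distance of 1.81 Å at the transition state. The forecast of 1.95 Å for C4-C3 came out 0.14 Å too long, which counts as a hit. But the guess that C4-C3 would be longer than C4-N2 at the transition state does not hold: it is the shorter of the two.

That leaves your question about the look of the transition state, and for it we need the electrons as well as the distances. By bond order is meant the Wiberg bond order in the IAO basis, by charge the IAO charge, at B3LYP-D3(BJ)/def2-SVP. The charges come in pairs. One pair is N2 with a charge of -0.11 e at the reactant end of the path and N2 with a charge of -0.21 e at the transition state. Another is C4 with a charge of -0.13 e at the reactant end of the path and C4 with a charge of -0.11 e at the transition state. The third is C3 with a charge of -0.11 e at the reactant end of the path and C3 with a charge of -0.09 e at the transition state.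

The saddle point itself carries a bond order of 0.44 for C4-N2 and a bond order of 0.53 for C4-C3. C4-N2 stands at 57% of its change in bond order, and C4-C3 stands at 49% of its change in bond order. The path runs in one stage. The two forming and breaking bonds have made 53% of their change in bond order on average at the transition state. The blind forecast that the transition state would be central holds: the saddle point is central.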